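Notes to self on the dioxazolone pair.

The phenyl member: `O=[c:2]1[o:4][n:8][c:6](-[c:5]2ccc(-c3ccccc3)nc2)[o:7]1>>O=[C:2]=[O:4].c1ccc(-c2cc[c:5]([N:8]=[C:6]=[O:7])cn2)cc1`

The pentafluorophenyl member: `O=[c:2]1[o:4][n:8][c:6](-[c:5]2ccc(-c3c(F)c(F)c(F)c(F)c3F)nc2)[o:7]1>>O=[C:2]=[O:4].Fc1c(F)c(F)c(-c2cc[c:5]([N:8]=[C:6]=[O:7])cn2)c(F)c1F`

One class holds both reactions shown: taken from left to right as drawn, either one is a loss of carbon dioxide from a dioxazolone to an isocyanate (the Lossen type).

Same in both members: the left-hand side is one molecule, a five-membered dioxazolone ring carrying a pyridine ring, and the right-hand side is two molecules, carbon dioxide and a pyridyl isocyanate. Going round the dioxazolone ring, the atoms are C2, O4, N8, C6 and O7, and O7 closes back onto C2. C2 also carries the carbonyl oxygen, and C6 is joined to the pyridine through C5.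

The bond changes are identical for the phenyl member and the pentafluorophenyl member. The right-hand side has one new bond between atoms that were unconnected on the left: C5-N8, which puts the isocyanate nitrogen directly on the pyridine. Gone are C5-C6, N8-O4 and C2-O7. O4-C2 rises to a double bond in carbon dioxide, and C6-O7 rises to a double bond in the isocyanate.

The one changed group is the aryl ring on the pyridine: phenyl in the phenyl member, and in the pentafluorophenyl member the same ring with fluorine on all five of its free carbons. On the left-hand side it stands on the pyridine carbon para to C5, next to the pyridine nitrogen. That is further off: it is neither on an atom whose bonds change nor next to one. On the right-hand side it keeps that carbon, para to C5, which now carries N8.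

Right-hand side less left-hand side, taken between the separate, relaxed molecules of the two sides: that is either member's reaction energy; lower means further towards the negative; at 1.0 kcal/mol or less apart, two reaction energies are too close to call; what is compared throughout is the electronic reaction energy in the gas phase; reactants and products keep the structures optimised at B3LYP-D3(BJ)/def2-SVP, at whichever level their energy is computed.

The reaction energies at M06-2X/def2-TZVP are -39.7 kcal/mol (the phenyl member) and -40.9 kcal/mol (the pentafluorophenyl member): the pentafluorophenyl member is lower in reaction energy by 1.2 kcal/mol.

At ωB97M-V/def2-TZVP, -38.1 kcal/mol is computed as the reaction energy of the phenyl member, -39.2 kcal/mol as that of the pentafluorophenyl member: the pentafluorophenyl member is lower in reaction energy by 1.1 kcal/mol.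

On paper, the pentafluorophenyl member's reaction forwards and the phenyl member's backwards add up to an exchange, whose energy is the pentafluorophenyl member's reaction energy less the phenyl member's.

The step from M06-2X/def2-TZVP to ωB97M-V/def2-TZVP changes the reaction energy of the phenyl member by +1.6 kcal/mol and that of the pentafluorophenyl member by +1.7 kcal/mol; that takes the difference from -1.2 kcal/mol to -1.1 kcal/mol: a change of 0.1 kcal/mol.

For 269 counted pairs from 190 reactions of the class, this change of level shifts a reaction energy by 1.6 kcal/mol and the difference within a pair by 0.1 kcal/mol, median sizes; in eight pairs out of ten the difference changes by at most 0.3 kcal/mol; a lower member can be named at M06-2X/def2-TZVP in 112 pairs: at ωB97M-V/def2-TZVP the same member is lower in 106, the other in none, and the call is too close in 6; the pairs counted for the class include this pair.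

If a pair is a new one of this class, take the difference as it stands at M06-2X/def2-TZVP and use that value at ωB97M-V/def2-TZVP: eight pairs out of ten stay within 0.3 kcal/mol; of the 112 ranked pairs the ranking survives in 106; one reaction energy alone shifts by 1.6 kcal/mol in the median, at least double the 0.1 kcal/mol of a difference; what is measured is the change of level, not the error of either level.

For this pair the rule is off by 0.1 kcal/mol, a miss within the 0.3 kcal/mol that covers eight pairs in ten; at M06-2X/def2-TZVP as at ωB97M-V/def2-TZVP, the lower reaction energy belongs to the pentafluorophenyl member.

How often such an estimate holds was counted on some computed cases of the class; for further cases it may hold less often.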